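The bonds to be made and broken are read off the labelled reaction `[BH3-:7][NH3+:1].COC[C:5](c1cc(F)cc(F)c1)=[O:4]>>[BH2:7][NH2:1].COC[C@H:5](c1cc(F)cc(F)c1)[OH:4]`. As drawn, from left to right, this step is a transfer of two hydrogens from an amine borane to a carbonyl group. Two bonds form, H1-O4 and H7-C5, and two break, H1-N1 and B7-H7.

The amine borane `[BH3-:7][NH3+:1]` consists of one boron atom, B7, and one nitrogen atom, N1, joined by a single bond. As drawn, B7 bears a formal negative charge and three hydrogens, H7 among them, while N1 bears a formal positive charge and three hydrogens, H1 among them. The remaining four hydrogens carry no label and stay on their atoms.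

The ketone `COC[C:5](=[O:4])c1cc(F)cc(F)c1` has its carbonyl group in C5 and O4, and O4 is bonded to C5 alone. Besides O4, C5 carries two groups: a methoxymethyl group, joined through its methylene carbon, and a phenyl ring with two fluorine atoms, each meta to the point of attachment. The atoms of both groups carry no label, and their bonds stay as drawn.

The two hydrogens that depart sit on neighbouring atoms, B7 and N1, and the two atoms that receive them, C5 and O4, are neighbours as well. H7 passes from boron to C5, and H1 passes from nitrogen to O4. C5-O4 drops to a single bond.

The product `[BH2:7][NH2:1]` keeps two hydrogens on B7 and two on N1, and its drawing carries a formal charge on neither atom. New in the alcohol `COC[C@@H:5]([OH:4])c1cc(F)cc(F)c1` are the hydroxyl group at O4 and the hydrogen H7 at C5, which now bears four different groups and is drawn with one defined configuration.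

Electronic energies in the gas phase, barriers from the complex of the two partners; both levels on geometries from B3LYP-D3(BJ)/def2-SVP. Counted from the separated molecules this step's barrier at B3LYP-D3(BJ)/def2-SVP is 0.7 kcal/mol: the two first bind to a complex 12.9 kcal/mol below them, and it is from that complex that the climb to the saddle point starts; so the barriers here count from it. Keep basis-set superposition in mind: with a double-zeta basis, partners that sit close use each other's basis functions, so the complex and the saddle point both come out a few kcal/mol too low relative to the separated molecules. This step's barrier reads 13.6 kcal/mol at B3LYP-D3(BJ)/def2-SVP and 14.3 kcal/mol at B3LYP-D3(BJ)/def2-TZVP, a move by +0.7 kcal/mol. Eight of ten of the 155 steps of its class computed alike show a move between +0.7 kcal/mol and +1.9 kcal/mol, with a median of +1.4 kcal/mol: this step lies at the lower edge of that span. For a next step of this class computed alike: add the class's median to the barrier at B3LYP-D3(BJ)/def2-SVP and allow for 0.7 kcal/mol: in eight of ten or more of these steps the sum lay that near the barrier at B3LYP-D3(BJ)/def2-TZVP. On this step itself 13.6 kcal/mol with the median added gives 15.0 kcal/mol, 0.7 kcal/mol from the 14.3 kcal/mol at B3LYP-D3(BJ)/def2-TZVP: within that allowance; taken as it is, the barrier at B3LYP-D3(BJ)/def2-SVP misses that at B3LYP-D3(BJ)/def2-TZVP by 0.7 kcal/mol; this step is one of the 155 steps counted.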